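Consider the rearrangement `C[CH2:8][CH2:1][O:7]/[C:4](O)=[N:3]/N>>C[CH2:8][N:3](N)/[C:4](O)=[O+:7]\[CH2-:1]`. How high is the barrier of this step, and what is its reaction energy? For the convention of the answer, the level is B3LYP-D3(BJ)/def2-SVP in the gas phase and the energies are given in electronic energy, unless something else is named; a barrier is counted from the minimum at the reactant end of the path.

Which bonds change? As drawn, the ethyl group leaves the methylene carbon next to the ether oxygen and moves to the imine nitrogen. C1-C8 breaks and C8-N3 forms. The product is drawn with a formal negative charge on C1 and a formal positive charge on O7.

What kind of transition state would one picture from the structures alone? The forecaster reasoned that a bond between two saturated methylene carbons must give both its electrons to one end. It thought that the carbanion left on C1 would have only the neighbouring cationic oxygen for support. The forecaster concluded that the barrier should lie above that of ordinary sigmatropic shifts. It expected C1-C8 to be stretched beyond a normal single bond, since the electron pair should move onto C1 ahead of the transfer. The forecaster pictured C8-N3 as already fairly short, though it should still exceed a normal single bond.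

How do the two distances stand at the saddle point? The optimised structures have C1-C8 measuring 1.52 Å at the reactant end of the path and C8-N3 measuring 1.47 Å at the product end of the path as references. At the top of the path the geometry shows 2.00 Å for C8-N3 and 2.58 Å for C1-C8 at the transition state. On the new bond, the forecast of 2.05 Å for C8-N3 was 0.05 Å too long, which counts as a hit. The forecast of 2.25 Å for C1-C8 was 0.33 Å too short.

How far have the bonds changed there? For what comes next, by bond order is meant the Wiberg bond order in the IAO basis, by charge the IAO charge. In these terms C8-N3 has covered 49% of the way to its product bond order at the transition state, and C1-C8 has covered 67% of the way to its product bond order. As for the course of the path, along the path the bonds change in one stage, and the transition state is central.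

Where does the charge go? The carbon that stays on oxygen carries -0.03 e on C1 at the reactant end of the path and -0.36 e on C1 at the transition state.

How high is the climb? The calculation finds a barrier in electronic energy above the minimum at the reactant end of the path at B3LYP-D3(BJ)/def2-SVP in the gas phase that comes to 96.6 kcal/mol. Regarding this energy, the blind forecast of 68.0 kcal/mol for the barrier in electronic energy above the minimum at the reactant end of the path at B3LYP-D3(BJ)/def2-SVP in the gas phase was 28.6 kcal/mol too low. The product end of the path gives a reaction energy of 68.3 kcal/mol in electronic energy between the minima at the two ends of the path at B3LYP-D3(BJ)/def2-SVP in the gas phase.

In short: a barrier of 96.6 kcal/mol in electronic energy above the minimum at the reactant end of the path at B3LYP-D3(BJ)/def2-SVP in the gas phase; a reaction energy of 68.3 kcal/mol in electronic energy between the minima at the two ends of the path at B3LYP-D3(BJ)/def2-SVP in the gas phase.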